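Exam question: for the step below, how high is the barrier at each level of theory, and how far does each value stand from the barrier at the level on which the geometry was found?

Read from the drawn reaction `Oc1ccc(-[c:9]2nc[cH:2][n:7][n:1]2)cc1.CS[C:8]#[CH:6]>>CS[c:8]1[cH:2]cn[c:9](-c2ccc(O)cc2)[cH:6]1.[N:7]#[N:1]`, C9 carries the hydroxyphenyl group and is bonded to N1 and to another ring nitrogen, while C2 carries a hydrogen and is bonded to N7. On the alkyne, C8 carries the methylsulfanyl group and C6 carries a hydrogen. The bonds C9-C6 and C2-C8 form, and the bonds C9-N1 and N7-C2 break. N1 and N7 leave as dinitrogen, and in the product C6 links C8 and C9. The six-membered ring of the product holds one nitrogen and bears both the methylsulfanyl and the hydroxyphenyl group. As drawn, from left to right, this step is a Diels-Alder reaction of a triazine or pyridazine with an alkyne in which dinitrogen leaves in the same kinetic step. From the saddle point the path followed at this level leads down to the aromatic ring and dinitrogen and passes the bicyclic adduct's geometry without stopping at a minimum.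

The saddle point and the minima on both sides were optimised at B3LYP-D3(BJ)/def2-SVP in the gas phase, and every other level is a single point on those geometries. How high is the barrier at each level, and what is the reaction energy at each? Unless something else is named, barriers are counted from the separated molecules and given in electronic energy, in the gas phase, at B3LYP-D3(BJ)/def2-SVP.

For the geometry's own setting, the calculation gives a 19.8 kcal/mol barrier at B3LYP-D3(BJ)/def2-SVP in the gas phase, in electronic energy, above the separated molecules. Keeping the same functional name and turning to a new basis set, the next entry is a 22.5 kcal/mol barrier at B3LYP-D3(BJ)/def2-TZVP//B3LYP-D3(BJ)/def2-SVP in the gas phase, in electronic energy, above the separated molecules. With a different functional on that basis set comes an 18.4 kcal/mol barrier at PBE0-D3(BJ)/def2-TZVP//B3LYP-D3(BJ)/def2-SVP in the gas phase, in electronic energy, above the separated molecules. The last of the levels, with its own functional and basis set, yields a 20.3 kcal/mol barrier at M06-2X/6-31G(d)//B3LYP-D3(BJ)/def2-SVP in the gas phase, in electronic energy, above the separated molecules.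

Now the reaction energies, in the same order. The step has a reaction energy of -97.8 kcal/mol at B3LYP-D3(BJ)/def2-SVP in the gas phase, in electronic energy, between the separate, relaxed molecules of the two sides. Next stands a reaction energy of -97.2 kcal/mol at B3LYP-D3(BJ)/def2-TZVP//B3LYP-D3(BJ)/def2-SVP in the gas phase, in electronic energy, between the separate, relaxed molecules of the two sides. The third entry is a reaction energy of -98.3 kcal/mol at PBE0-D3(BJ)/def2-TZVP//B3LYP-D3(BJ)/def2-SVP in the gas phase, in electronic energy, between the separate, relaxed molecules of the two sides. The list closes with a reaction energy of -99.9 kcal/mol at M06-2X/6-31G(d)//B3LYP-D3(BJ)/def2-SVP in the gas phase, in electronic energy, between the separate, relaxed molecules of the two sides.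

What separates each barrier from that of the geometry's own level? Taking the levels in the same order once more, the answer for the first is this: in electronic energy in the gas phase, the change from B3LYP-D3(BJ)/def2-SVP to B3LYP-D3(BJ)/def2-TZVP//B3LYP-D3(BJ)/def2-SVP raises the barrier, counted from the separated molecules, by 2.7 kcal/mol. For the second, in electronic energy in the gas phase, the change from B3LYP-D3(BJ)/def2-SVP to PBE0-D3(BJ)/def2-TZVP//B3LYP-D3(BJ)/def2-SVP lowers the barrier, counted from the separated molecules, by 1.4 kcal/mol. For the third, in electronic energy in the gas phase, the change from B3LYP-D3(BJ)/def2-SVP to M06-2X/6-31G(d)//B3LYP-D3(BJ)/def2-SVP moves the barrier, counted from the separated molecules, by 0.5 kcal/mol: the two values count as about the same.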